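`O=[c:2]1[o:3][n:6][c:5](-[c:1]2c(F)c(F)c(F)c(F)c2F)[o:4]1`

Starting from the drawing: C5 bears a pentafluorophenyl group, attached through C1, with fluorine on both ring carbons next to C1 and on the three beyond them, and C2 bears a carbonyl oxygen that has no label. The reaction as drawn is `O=[c:2]1[o:3][n:6][c:5](-[c:1]2c(F)c(F)c(F)c(F)c2F)[o:4]1>>O=[C:2]=[O:3].Fc1c(F)c(F)[c:1]([N:6]=[C:5]=[O:4])c(F)c1F`. The step drawn here, read from left to right, is a loss of carbon dioxide from a dioxazolone to an isocyanate (the Lossen type).

On the left stands one molecule, the dioxazolone `O=[c:2]1[o:3][n:6][c:5](-[c:1]2c(F)c(F)c(F)c(F)c2F)[o:4]1`. Its heterocycle is a five-membered ring of two carbons, two oxygens and one nitrogen. O3 and O4 are the two ring oxygens, with C2 between them; O3 is also bonded to N6, and O4 to C5. N6 is bonded to O3 and C5, so the one ring bond that joins two heteroatoms is N6-O3.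

On the right stand two molecules. One is carbon dioxide, `O=[C:2]=[O:3]`, with C2 between O3 and the unlabelled oxygen. The other is the isocyanate `[O:4]=[C:5]=[N:6][c:1]1c(F)c(F)c(F)c(F)c1F`, with the pentafluorophenyl group on N6 and O4 on C5.

Three bonds break: C1-C5, N6-O3 and C2-O4. One bond forms: C1-N6. C5-O4 rises to a double bond in the isocyanate, and O3-C2 rises to a double bond in carbon dioxide.

The energies are electronic, in the gas phase; by reaction energy is meant the difference between the separate, relaxed molecules of the two sides; only the level of the energy changes: the geometries are those of B3LYP-D3(BJ)/def2-SVP. For this step the calculation gives a reaction energy of -45.7 kcal/mol at B3LYP-D3(BJ)/def2-SVP and of -49.9 kcal/mol at B3LYP-D3(BJ)/def2-TZVP; the shift is -4.2 kcal/mol. In this class, with 256 steps counted, shifts run from -4.5 kcal/mol to -3.5 kcal/mol in eight cases of ten, with a median of -3.9 kcal/mol; among those counted, this step lies inside that span. For a further step in this class, the class's rule gives its reaction energy at B3LYP-D3(BJ)/def2-TZVP as the one at B3LYP-D3(BJ)/def2-SVP less 3.9 kcal/mol, usually to within 0.6 kcal/mol (how far the span above reaches from its median); that margin is on the change of level alone. On this step: -45.7 kcal/mol less 3.9 kcal/mol gives -49.6 kcal/mol, against -49.9 kcal/mol at B3LYP-D3(BJ)/def2-TZVP, a gap of 0.3 kcal/mol, inside the margin.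

How often such an estimate holds was counted on some computed cases of the class; for further cases it may hold less often.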